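`[N-:2]=[N+:7]=[O:6].CC(=O)N(C)[CH:4]=[CH2:1]>>CC(=O)N(C)[C@H:4]1[O:6][N:7]=[N:2][CH2:1]1`

`[N-:2]=[N+:7]=[O:6].CC(C)(C)[CH:4]=[CH2:1]>>CC(C)(C)[C@H:4]1[O:6][N:7]=[N:2][CH2:1]1`

As drawn, from left to right, either reaction is a 1,3-dipolar cycloaddition of nitrous oxide to an alkene.

In both reactions nitrous oxide is the same partner: a chain of three atoms, with N2 at one end carrying the negative formal charge, N7 in the middle carrying the positive one, and O6 at the other end. The other partner in both is an alkene whose methylene end is C1, double-bonded to C4, and C4 carries one hydrogen and one substituent. Two bonds form in each reaction: O6-C4 and N2-C1. No bond breaks outright. In the drawings, O6-N7 drops to a single bond and C4-C1 drops to a single bond. The one change between the two reactions is the substituent on C4. In the acetyl(methyl)amino member it is a nitrogen carrying a methyl group and an acetyl group, bonded to C4 through that nitrogen. In the tert-butyl member it is a carbon carrying three methyl groups, bonded to C4 through that carbon. Either way the group stands directly on a reacting atom, one that takes a new bond. Each product is a five-membered ring running C4, O6, N7, N2, C1 and back to C4, with a double bond between N2 and N7 and the group still on C4.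

One set of geometries, from the gas phase, serves both media; the barriers are given in electronic energy, all of them at B3LYP-D3(BJ)/def2-SVP; for either member a barrier is the height above the separated molecules; gaps of 1.0 kcal/mol or less are left uncalled.

The barriers in the gas phase are 21.0 kcal/mol for the acetyl(methyl)amino member and 21.6 kcal/mol for the tert-butyl member; the gap, 0.6 kcal/mol, is too close to call.

The acetyl(methyl)amino member's barrier stands at 20.5 kcal/mol and the tert-butyl member's at 21.6 kcal/mol in a conductor-like polarizable continuum model of acetonitrile: the two lie 1.1 kcal/mol apart, and the acetyl(methyl)amino member has the lower barrier.

The barriers move by -0.5 kcal/mol for the acetyl(methyl)amino member and by 0.0 kcal/mol for the tert-butyl member between the gas phase and the conductor-like model of acetonitrile; taken as the tert-butyl member's barrier less the acetyl(methyl)amino member's, the gap is +0.6 kcal/mol in the gas phase and +1.1 kcal/mol in the conductor-like model of acetonitrile, a move of 0.5 kcal/mol.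

Across 245 counted pairs of 216 reactions in this class, barriers move by 0.4 kcal/mol in the median, gaps by 0.5 kcal/mol, each taken without its sign; in eight of ten pairs the gap moves by 1.0 kcal/mol at most; taken over the 136 pairs whose gap is called in the gas phase: the same order in the conductor-like model of acetonitrile in 122, the other order in none, too close to call in 14; this pair is among those counted.

When a further pair of the class is taken up, what the gap is in the gas phase serves as the estimate in the conductor-like model of acetonitrile, and eight of ten stay within 1.0 kcal/mol of that; a barrier's own median move, 0.4 kcal/mol, does not exceed a gap's 0.5 kcal/mol; none of these numbers says how accurate the continuum model is.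

Here the gap moves by 0.5 kcal/mol, which is within the allowance of 1.0 kcal/mol; too close to call in the gas phase, the pair's order is called in the conductor-like model of acetonitrile: the acetyl(methyl)amino member has the lower barrier.

How often such an estimate holds was counted on some computed cases of the class; for further cases it may hold less often.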